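Read from the drawn structures, the reactant `C1[C@@H]2[CH2:7][C@:8]2([CH3:9])[O:5]1` holds a three-membered carbon ring and a four-membered ring containing O5, and the two rings share one bond. C8 belongs to both rings: it is bonded to O5, to the methylene carbon C7, to the other shared ring carbon and to the methyl carbon C9. In the product `C1[C@H]([CH2:7][CH3:9])[C-:8]=[O+:5]1` only the four-membered ring remains. C8 is drawn there with two neighbours, a formal negative charge and a double bond to a formally positive O5, and an ethyl group made of C7 and C9 stands on the neighbouring ring carbon.

Setting the two drawings side by side gives the list of changes. C8-C7 breaks, C9-C8 breaks, and C9-C7 forms. The three reacting carbons thus make up a ring of three atoms at the saddle point. C8-O5, drawn single in the reactant, rises to a double bond in the product.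

What would one anticipate from the structures alone? The forecaster reasoned that opening the small ring is what makes the step feasible, and it reasoned that creating a two-coordinate carbon at C8 is the cost set against it. In the forecaster's view, lone-pair donation from O5 would reduce that cost but would leave part of it standing. The forecaster concluded that the product should lie above the reactant and that both breaking bonds should be long at the saddle point. It expected the ring bond C8-C7 to be the more stretched of the two, since the forecaster thought that its cleavage would draw the methyl group toward C7. The methyl carbon was expected to bridge C8 and C7, with C9-C8 lengthened but less disturbed than the ring bond.

The geometry comes next. The reactant has C9-C8 measuring 1.50 Å in the reactant as the data set optimised it and C8-C7 measuring 1.50 Å. The calculation gives C9-C7 at 2.02 Å and C9-C8 at 1.99 Å and C8-C7 at 2.03 Å at the transition state. For the methyl bond, the forecast of 2.15 Å for C9-C8 came out 0.16 Å too long. For the ring bond, the forecast of 2.35 Å for C8-C7 came out 0.32 Å too long.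

How far has each bond come? A word on the quantities used: the charges are IAO charges and the bond orders are of Wiberg's kind, in the IAO basis, at B3LYP-D3(BJ)/def2-SVP on the data set's geometries. The calculation gives a C9-C7 bond order of 0.51 at the transition state, a C9-C8 bond order of 0.50 and a C8-C7 bond order of 0.41. For the two bonds to the methyl carbon, at the transition state, C9-C8 and C9-C7 are about equally far along. On the two breaking bonds, the blind forecast that C8-C7 would be further along than C9-C8 at the transition state has the numbers leaning in its favour: they put C8-C7 ahead, though not by enough on every measure for a firm call. As a whole, on average the three forming and breaking bonds stand at 53% of their change in bond order at the transition state, and the transition state is central. The bond to oxygen shows a C8-O5 bond order of 1.15 at the transition state. The charge at the carbon that gives up two bonds is also of interest: the calculation gives 0.24 e on C8 in the reactant as the data set optimised it and 0.02 e on C8 at the transition state.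

There remain the energies. A convention applies: unless something else is named, an energy here is an electronic energy at B97-D3/def2-mSVP in the gas phase, and a barrier is counted from the reactant as the data set optimised it. The energies at B97-D3/def2-mSVP are those of the data set of Grambow, Pattanaik and Green; the set checked that the motion of the imaginary mode fits the bonds that change and reports no path followed down from the saddle point; bond orders, charges and any energy named at B3LYP-D3(BJ)/def2-SVP are ours, on the data set's geometries. For the height of the saddle point the calculation gives a barrier of 82.8 kcal/mol in electronic energy at B97-D3/def2-mSVP in the gas phase (above the reactant as the data set optimised it). On this quantity, the blind forecast of 55.0 kcal/mol for the barrier in electronic energy at B97-D3/def2-mSVP in the gas phase (above the reactant as the data set optimised it) came out 27.8 kcal/mol too low. For the two sides the calculation gives a reaction energy of 29.6 kcal/mol in electronic energy at B97-D3/def2-mSVP in the gas phase (between the two sides as the data set optimised them). For the back reaction, in which the two-coordinate carbon inserts into the ethyl group's carbon-carbon bond, the calculation gives a reverse barrier of 53.2 kcal/mol in electronic energy at B97-D3/def2-mSVP in the gas phase (above the product as the data set optimised it). A second calculation, at the more reliable ωB97M-V/def2-TZVP//B3LYP-D3(BJ)/def2-SVP, gives this step a forward barrier of 89.8 kcal/mol.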